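A: In the reaction as drawn, `[C@@H]1(CC[C@@H]([C:1](C(=O)OC)=[CH2:3])CC2=C(C)C([C@@H](NS(c3ccc(cc3)F)(=O)=O)[C@@H]12)=O)C.C1CCC[CH:5]C1>>S(=O)(c1ccc(cc1)F)(N[C@@H]1C(C(C)=C2[C@@H]1[C@@H](C)CC[C@H](C2)[C:1](C(OC)=O)[CH2:3][CH:5]1CCCCC1)=O)=O`, C3-C5 is the one new bond, and C3-C1 turns into a single bond.
B: Does any bond break?
A: None, as drawn.
B: What sits on the reacting atoms?
A: C3 is a bare methylene carbon. C1 carries the ester group and a ring carbon. That ring is seven-membered and shares a bond with a five-membered ring ketone. C5 is the radical carbon of the cyclohexyl radical, with two ring neighbours and one hydrogen. In the product the radical centre is drawn on C1.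
A: What happens here is an attack of a carbon radical at the methylene carbon of an alkene that bears a carbonyl group.
B: How far apart are C3 and C5 at the saddle, and how long is C3-C1 there?
A: The optimised structure has a C3-C5 separation of 2.37 Å in the transition state and a C3-C1 distance of 1.35 Å in the transition state.
B: And what are the values on either side of it?
A: Beside these stand a C3-C1 distance of 1.33 Å at the path's reactant end and a C3-C1 distance of 1.49 Å at the product end. The new bond itself shows C3-C5 at 1.55 Å in the path's last minimum.
B: How high is the climb to that transition state?
A: For this, the measure is gas-phase free energy (298 K and 1 atm, low modes after Grimme), from the partners' complex. The source of both geometries and energies is OrbMol v2 (a neural network potential). The addition of C5 to C3 comes out with a 4.8 kcal/mol barrier. The start is one located arrangement of the partners, in one conformer, which need not be the lowest.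
B: And where does the step land?
A: The calculation places it at a reaction energy of -25.4 kcal/mol, between the two end minima. The potential was trained to match ωB97M-V in def2-TZVPD.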